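Two bonds form in `CS[c:4]1o[cH:8][cH:9][cH:6]1.Fc1cccc([CH:7]=[O:3])c1>>CS[C@:4]12O[C@H:8]([CH:9]=[CH:6]1)[O:3][C@H:7]2c1cccc(F)c1`: C4-C7 and C8-O3. Read off the drawing, C7-O3 drops to a single bond, C4-C6 drops to a single bond, C9-C8 drops to a single bond, and C6-C9 rises to a double bond. The ring oxygen stays between C4 and C8, the methylthio group stays on C4, and the fluorinated ring stays on C7. As drawn, from left to right, this step is a hetero-Diels-Alder reaction of a diene with a heterodienophile. At the transition state the reacting atoms form a ring of six atoms, in the exo arrangement.

What has to be known before anyone quotes a barrier for this step? Which energy is meant, and from which zero is it counted? How far apart do the answers lie for one and the same saddle point?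

The level is ωB97M-V/def2-TZVP//B3LYP-D3(BJ)/def2-SVP in the gas phase, the energies are given in electronic energy and a barrier is counted from the separated molecules, unless something else is named. For this saddle point the calculation finds a barrier that comes to 25.2 kcal/mol in electronic energy above the separated molecules at ωB97M-V/def2-TZVP//B3LYP-D3(BJ)/def2-SVP in the gas phase. Is a bare electronic energy enough? The vibrations come next, and the first correction brings a barrier that comes to 26.5 kcal/mol in electronic energy with zero-point energy above the separated molecules at ωB97M-V/def2-TZVP//B3LYP-D3(BJ)/def2-SVP in the gas phase. Thermal terms then give a barrier that comes to 25.8 kcal/mol in enthalpy above the separated molecules at ωB97M-V/def2-TZVP//B3LYP-D3(BJ)/def2-SVP in the gas phase.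

What about free energy? The free energy of activation is the difference in Gibbs energy between the saddle point and its starting state, at a stated temperature and standard state. The first figure of this kind is a barrier that comes to 40.8 kcal/mol in free energy (harmonic, 1 atm) above the separated molecules at ωB97M-V/def2-TZVP//B3LYP-D3(BJ)/def2-SVP in the gas phase. Do the low modes matter? Treated apart, they give a barrier that comes to 41.4 kcal/mol in free energy (low modes after Grimme, 1 atm) above the separated molecules at ωB97M-V/def2-TZVP//B3LYP-D3(BJ)/def2-SVP in the gas phase. And the standard state? The other choice, with harmonic modes, gives a barrier that comes to 38.9 kcal/mol in free energy (harmonic, 1 M) above the separated molecules at ωB97M-V/def2-TZVP//B3LYP-D3(BJ)/def2-SVP in the gas phase. That same choice with the low modes treated apart gives a barrier that comes to 39.5 kcal/mol in free energy (low modes after Grimme, 1 M) above the separated molecules at ωB97M-V/def2-TZVP//B3LYP-D3(BJ)/def2-SVP in the gas phase.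

One question remains open: from where does the count start? The two molecules can also start from the complex they form, the minimum at the reactant end of the path. From that zero, the calculation shows a barrier that comes to 29.8 kcal/mol in electronic energy above the complex of the two partners at ωB97M-V/def2-TZVP//B3LYP-D3(BJ)/def2-SVP in the gas phase. The same zero in free energy shows a barrier that comes to 33.6 kcal/mol in free energy (harmonic, 1 M) above the complex of the two partners at ωB97M-V/def2-TZVP//B3LYP-D3(BJ)/def2-SVP in the gas phase. How far apart do the two zeros lie? Counted from the complex of the two partners the barrier in electronic energy at B3LYP-D3(BJ)/def2-SVP in the gas phase is 7.7 kcal/mol higher than counted from the separated molecules. The depth of the complex is no sharp number here: in a double-zeta basis close partners borrow each other's basis functions, and that lowers both the complex and the transition state by a few kcal/mol against the separated molecules.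

Where does the step lead? The path has a reaction energy that comes to 15.7 kcal/mol in electronic energy between the minima at the two ends of the path at B3LYP-D3(BJ)/def2-SVP in the gas phase. It also has a reaction energy that comes to 7.5 kcal/mol in electronic energy between the minima at the two ends of the path at ωB97M-V/def2-TZVP//B3LYP-D3(BJ)/def2-SVP in the gas phase.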